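One molecule, `C[C:9]([CH3:1])([CH2:7]C(F)(F)F)[N+:2](=[O:6])[O-:4]`, starts both paths, and both paths release the same small molecule, `[O:6]=[N:2][OH:4]`. C9 carries the nitro group, two methyl groups and a methylene carbon that leads on to the trifluoromethyl group. What differs between the paths is the hydrogen that travels to the nitro oxygen O4, and with it the alkene left behind.

The methylene hydrogen path takes its hydrogen from the carbon joined to the trifluoromethyl group: `C[C:9](C)([CH2:7]C(F)(F)F)[N+:2](=[O:6])[O-:4]>>C[C:9](C)=[CH:7]C(F)(F)F.[N:2](=[O:6])[OH:4]`. Here H7-C7 breaks, H7-O4 forms and C9-N2 breaks. C7-C9 rises to a double bond, and the alkene is `CC(C)=CC(F)(F)F`.

The methyl hydrogen path takes its hydrogen from one of the two methyl groups: `C[C:9](CC(F)(F)F)([CH3:1])[N+:2](=[O:6])[O-:4]>>C[C:9](CC(F)(F)F)=[CH2:1].[N:2](=[O:6])[OH:4]`. Here H1-C1 breaks, H1-O4 forms and C9-N2 breaks. C1-C9 rises to a double bond, and the alkene is `C=C(C)CC(F)(F)F`.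

On each path, then, one bond forms and two break, and the drawings say nothing about timing or height. A sceptic needs several answers before judging this fork. How far has each of these bonds come at the transition state? How high is each barrier, counted from the shared starting molecule? Where do the two transition states differ?

Progress along a bond needs a scale. Bond orders are Wiberg bond orders in the IAO basis and charges are IAO charges, at B3LYP-D3(BJ)/def2-SVP. Around the travelling hydrogen of the methylene hydrogen path, H7-C7 has covered 60% of the way to its product bond order at the transition state of the methylene hydrogen path, and H7-O4 has covered 59% of the way to its product bond order. What about the bond to the nitro group on this path? C9-N2 has covered 70% of the way to its product bond order.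

Now the methyl hydrogen path, with its own three bonds. H1-C1 has covered 59% of the way to its product bond order at the transition state of the methyl hydrogen path, and H1-O4 has covered 53% of the way to its product bond order. The bond to the nitro group remains to be checked: C9-N2 has covered 75% of the way to its product bond order.

Do these figures place the saddle points toward the reactant or toward the products? The transition state is late in both paths.

Progress is one question and height another, and energies need their convention stated. The setting, unless another is named: electronic energy, ωB97M-V/def2-TZVP//B3LYP-D3(BJ)/def2-SVP, the gas phase, with a barrier measured from the reactant at its lowest located minimum. What does the climb come to on each path? Setting the two side by side, from the methyl hydrogen path to the methylene hydrogen path the barrier in electronic energy above the reactant at its lowest located minimum at ωB97M-V/def2-TZVP//B3LYP-D3(BJ)/def2-SVP in the gas phase goes down by 1.2 kcal/mol, from 45.4 kcal/mol to 44.2 kcal/mol. The methylene hydrogen path is favoured over the methyl hydrogen path, of the paths computed.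

What, then, sets the two transition states apart? Some atoms can be set aside: the two paths are about the same in the charge on C9 and the charge on O4, all at the transition state. The nitrogen is worth checking next. The charge on N2 at the transition state of the methylene hydrogen path, 0.30 e, is more positive than that at the transition state of the methyl hydrogen path, 0.27 e. The carbon giving up its hydrogen comes next: the methylene hydrogen path has C7 with a charge of -0.38 e at the transition state of the methylene hydrogen path, and the methyl hydrogen path has C1 with a charge of -0.44 e at the transition state of the methyl hydrogen path. The travelling hydrogen itself appears as H7 with a charge of 0.29 e at the transition state of the methylene hydrogen path, and its counterpart as H1 with a charge of 0.28 e at the transition state of the methyl hydrogen path.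

How do the two bonds at the travelling hydrogen compare within the methylene hydrogen path? H7-C7 and H7-O4 are about equally far along at the transition state of the methylene hydrogen path.

Do the two product sides stand apart in energy? The reaction energy in electronic energy between the separate, relaxed molecules of the two sides at ωB97M-V/def2-TZVP//B3LYP-D3(BJ)/def2-SVP in the gas phase on the methyl hydrogen path, 20.8 kcal/mol, and that on the methylene hydrogen path, 21.3 kcal/mol, are about the same.

And the two barriers at the level used for the geometries? The barrier in electronic energy above the reactant at its lowest located minimum at B3LYP-D3(BJ)/def2-SVP in the gas phase on the methyl hydrogen path, 42.5 kcal/mol, is higher than that on the methylene hydrogen path, 41.1 kcal/mol.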